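In `C[B:8](C)[C:5](C)(C)[C:7](C1CC1)=[O:3]>>C[B:8](C)[O:3][C:7](C1CC1)=[C:5](C)C`, the bonds to be made and broken are B8-O3, which forms, and B8-C5, which breaks.

As drawn, from left to right, this step is a 1,3-shift of boron from carbon to oxygen in an alpha-boryl ketone.

What is the reactant? The reactant `C[B:8](C)[C:5](C)(C)[C:7](=[O:3])C1CC1` is a ketone. Its carbonyl carbon C7 is double-bonded to O3 and also carries a cyclopropyl group and C5.

What sits at the other reacting atoms? C5 is a quaternary carbon: it bears two methyl groups, C7 and B8. B8 has three bonds, all to carbon: two to its methyl groups and one to C5. C5 and O3, the two ends of the shift, are both bonded to C7.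

What is new in the product? In `C[B:8](C)[O:3][C:7](=[C:5](C)C)C1CC1`, C5-C7 rises to a double bond and C7-O3 drops to a single bond. O3 now bears B8 as well as C7, B8 bears O3 and its two methyl groups, and C5 bears two methyl groups and the new double bond.

Electronic energies in the gas phase, barriers from the reactant at its lowest located minimum; both levels on geometries from B3LYP-D3(BJ)/def2-SVP.

Between B3LYP/def2-SVP and B3LYP-D3(BJ)/def2-SVP this step's barrier moves by +0.8 kcal/mol: from 8.4 kcal/mol to 9.2 kcal/mol. The median move among 88 steps of its class computed alike is +0.9 kcal/mol; eight of ten moves range from 0.0 kcal/mol to +2.4 kcal/mol: this step lies inside that span. Here the allowance outweighs the class's median move, +0.9 kcal/mol; for a next step computed alike, put the B3LYP-D3(BJ)/def2-SVP barrier at the B3LYP/def2-SVP barrier plus the class's median, allowance 1.5 kcal/mol: for eight of ten or more of the counted steps the allowance was enough. This step's own barriers, 8.4 kcal/mol at B3LYP/def2-SVP and 9.2 kcal/mol at B3LYP-D3(BJ)/def2-SVP, differ by 0.8 kcal/mol; once the median is added the distance is 0.1 kcal/mol (the sum: 9.3 kcal/mol): within the allowance. None of the 88 steps counted is this step.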